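At the reactant end of the path, before any bond has started to change, the whole step lies in one molecule, `C[Si](C)(C)N1C[C@@H](C(F)(F)F)C1=O`, and it ends in an isomer of that molecule, `C[Si](C)(C)OC1=NC[C@H]1C(F)(F)F`. With the reacting atoms labelled, the reaction is written `C[Si:4](C)(C)[N:9]1C[C@@H](C(F)(F)F)[C:7]1=[O:6]>>C[Si:4](C)(C)[O:6][C:7]1=[N:9]C[C@H]1C(F)(F)F`. As drawn, from left to right, this step is a 1,3-shift of a silyl group from nitrogen to oxygen. The reactant is a lactam with a four-membered ring of one nitrogen and three carbons. N9 is the ring nitrogen and C7 the carbonyl carbon of the ring, and these two atoms are bonded to each other. O6 stands outside the ring, doubly bonded to C7. Si4 is the silicon of a trimethylsilyl group and is bonded to N9, which bears no hydrogen. N9 has three neighbours: Si4, C7 and the ring methylene carbon. C7 also has three: O6, N9 and the ring methine carbon. That methine carbon carries a trifluoromethyl group and one hydrogen, and it is the one stereocentre of the molecule. It stands directly next to C7, the methylene carbon stands directly next to N9, and these two carbons are bonded to each other, completing the ring. Between the two ends of the path, Si4 moves from N9 to O6, two atoms that are both bonded to C7. Si4-O6 forms as a new bond. Si4-N9 breaks. N9-C7 rises to a double bond, and C7-O6 drops to a single bond. No hydrogen moves, the three methyl groups stay on the silicon, and the trifluoromethyl group stays on its ring carbon. The product keeps the four-membered ring, with the same ring atoms in the same sequence. It is a cyclic silyl imidate. In it, O6 links C7 to Si4, and N9 has two neighbours, C7 and the methylene carbon. C7 now bears N9, O6 and the methine carbon, so the carbon with the trifluoromethyl group stands next to the carbon end of the new double bond. Neither end of the path carries a formal charge. How far a bond has come means the share that it has made of its change in Wiberg bond order between the path's two ends; energies are electronic, at B3LYP-D3(BJ)/def2-SVP, in the gas phase, counted from the minimum at the reactant end of the path. The barrier comes to 39.4 kcal/mol, the reaction energy to +11.8 kcal/mol. At the saddle point Si4-O6 measures 2.12 Å (bond order 0.34) and Si4-N9 measures 2.16 Å (bond order 0.41). 50%: so far, on the mean, the two forming and breaking bonds have come at the saddle point; over 46 steps of the class, computed alike, the median is 51%, and the middle eight tenths run from 48% to 55%: this step lies inside that span. Of these steps the half with a reaction energy of +9.2 kcal/mol or under has its saddle points at a median of 49%, the other half at 53%: in this class the bonds have come less far at the saddle points of the less uphill steps; this step is of the more uphill half. Three classes computed alike, in the order of their median reaction energies, each with that median and with the median of how far the bonds have come at its saddle points: 273 steps of the kind a 1,3-dipolar cycloaddition of a nitrile imine to an alkene: -56.0 kcal/mol, 23%; 614 steps of the kind a hetero-Diels-Alder reaction of a diene with a heterodienophile: -15.4 kcal/mol, 43%; this step's own class, 46 steps: +9.2 kcal/mol, 51%. Eight of ten or more of the steps of this step's class keep within 4 points of its median; allow for as much on a next step of the class; less far the less uphill that next step is.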